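What sits on the reacting atoms? Two dienes, `[CH2:1]=[CH:4][C:9](=[CH2:5])C` and `[CH2:1]=[CH:4][C:9](=[CH2:5])OC`, meet the same partner, `C[N:6]=[O:3]`. The methyl member bears a methyl group on C9, the methoxy member a methoxy group at the same place, and nothing else differs. In both, C1-N6 forms and C5-O3 forms, so a ring of six atoms closes. The varied group therefore stands on an atom that gains no new bond, right next to C5, which gains one.

What should the group do to the barrier? From the structures, the forecaster reasoned that N6 would attack C1 and that O3 would reach C5 only later. It mistakenly expected positive charge to gather on C9 as the bond to C1 tightened, though C9 is the middle carbon of the resulting allyl unit, which would carry such charge on its ends, C4 and C5. On that mistaken premise, a methyl group on C9 would give mild help, and a methoxy group would give strong help through its oxygen lone pair. That lone pair should also lift the occupied frontier orbital of the diene toward the empty orbital of the nitroso group. The forecaster concluded that the methoxy member would have the lower barrier, and it guessed a size for the gap between the two.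

Energies are given in electronic energy at ωB97M-V/def2-TZVP//B3LYP-D3(BJ)/def2-SVP in the gas phase, unless something else is named, and a barrier is counted from the separated molecules. The members are compared by their exo transition states, and the endo ones are left out. The blind forecast that the methoxy member would have the lower barrier does not hold: the barrier in electronic energy above the separated molecules at ωB97M-V/def2-TZVP//B3LYP-D3(BJ)/def2-SVP in the gas phase for the methyl member, 22.5 kcal/mol, is lower than that for the methoxy member, 24.3 kcal/mol. As for the margin, the blind forecast of 3.0 kcal/mol for the gap by which the methoxy member would lie below the other, both barriers taken in electronic energy above the separated molecules at ωB97M-V/def2-TZVP//B3LYP-D3(BJ)/def2-SVP in the gas phase, came out 4.8 kcal/mol too large. Read from the methyl member to the methoxy member, the barrier in electronic energy above the separated molecules at ωB97M-V/def2-TZVP//B3LYP-D3(BJ)/def2-SVP in the gas phase of the methoxy member lies 1.8 kcal/mol above that of the methyl member.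

How far has each new bond come in each transition state? The group stands next to C5. The bond to ask about next is C5-O3, with C1-N6 beside it. Charges are IAO charges and bond orders are Wiberg bond orders in the IAO basis, at B3LYP-D3(BJ)/def2-SVP. At the transition state of the methyl member, C5-O3 is less advanced than C1-N6, and at the transition state of the methoxy member, C5-O3 is less advanced than C1-N6.

How evenly do the bonds change? The synchronicity at the transition state of the methoxy member, 0.69, is smaller than that at the transition state of the methyl member, 0.76. The two members are about the same in the mean share of their change in bond order that the two forming bonds have made, the charge on C1, the charge on N6 and the charge on O3, all at the transition state.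

Where on the path do these structures stand? The transition state is early in both members.

Where does the step end? The reaction energy in electronic energy between the separate, relaxed molecules of the two sides at ωB97M-V/def2-TZVP//B3LYP-D3(BJ)/def2-SVP in the gas phase for the methyl member, -35.8 kcal/mol, and that for the methoxy member, -34.9 kcal/mol, are about the same. The same two saddle points also carry a second pair of barriers: the barrier in electronic energy above the separated molecules at B3LYP-D3(BJ)/def2-SVP in the gas phase for the methyl member, 12.1 kcal/mol, is lower than that for the methoxy member, 13.4 kcal/mol.

What remains is C5 itself, the ring atom beside the varied group. The charge on C5 at the transition state of the methyl member, -0.24 e, is more positive than that at the transition state of the methoxy member, -0.32 e.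

Does the charge on C5 go along with the barrier in this pair?

In this pair the lower barrier in electronic energy above the separated molecules at ωB97M-V/def2-TZVP//B3LYP-D3(BJ)/def2-SVP in the gas phase goes with the less negative charge on C5 at the transition state.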